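Look at the drawing before any energy enters: `Br[C:8]([CH:1]=[CH2:6])=[CH2:2].CCC(=O)/[CH:9]=[CH:3]/C>>CCC(=O)[C@H:9]1[CH2:6][CH:1]=[C:8](Br)[CH2:2][C@@H:3]1C`. Which groups sit on or next to the reacting atoms? In `[CH2:6]=[CH:1][C:8](=[CH2:2])Br` the bromine stands on C8, and C8 is bonded to the methylene end C2. The other methylene end, C6, is bonded to C1, which carries a hydrogen. In `C/[CH:3]=[CH:9]/C(=O)CC` the propanoyl group stands on C9 and a methyl group stands on C3.

What must change? C6-C9 forms and C2-C3 forms, so a ring of six carbons closes in the product. C1-C8 rises to a double bond. C6-C1 drops to a single bond, C8-C2 drops to a single bond, and C9-C3 drops to a single bond. As drawn, from left to right, this step is a Diels-Alder reaction.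

The saddle point of this step and the minima on both sides were optimised at B3LYP-D3(BJ)/def2-SVP. At the saddle point the reacting atoms form a ring of six atoms, and the arrangement is exo. What stands open? How high is the barrier on these geometries, and what does each of the other levels give for it?

Energies are given in electronic energy at B3LYP-D3(BJ)/def2-SVP in the gas phase and a barrier is counted from the separated molecules, unless something else is named. For this step, the calculation gives an 11.7 kcal/mol barrier in electronic energy above the separated molecules at B3LYP-D3(BJ)/def2-SVP in the gas phase. The step as a whole comes to a -44.3 kcal/mol reaction energy in electronic energy between the separate, relaxed molecules of the two sides at B3LYP-D3(BJ)/def2-SVP in the gas phase.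

One single point uses PBE0-D3(BJ)/def2-TZVP. The saddle point then stands at a 12.2 kcal/mol barrier in electronic energy above the separated molecules at PBE0-D3(BJ)/def2-TZVP//B3LYP-D3(BJ)/def2-SVP in the gas phase. For the whole step, the computed value is a -48.9 kcal/mol reaction energy in electronic energy between the separate, relaxed molecules of the two sides at PBE0-D3(BJ)/def2-TZVP//B3LYP-D3(BJ)/def2-SVP in the gas phase. How large is the shift? In electronic energy in the gas phase, the change from B3LYP-D3(BJ)/def2-SVP to PBE0-D3(BJ)/def2-TZVP//B3LYP-D3(BJ)/def2-SVP moves the barrier, counted from the separated molecules, by 0.5 kcal/mol: the two values count as about the same.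

The next single point uses ωB97M-V/def2-TZVP. On the same structures, you get an 18.1 kcal/mol barrier in electronic energy above the separated molecules at ωB97M-V/def2-TZVP//B3LYP-D3(BJ)/def2-SVP in the gas phase. The step as a whole has a -46.2 kcal/mol reaction energy in electronic energy between the separate, relaxed molecules of the two sides at ωB97M-V/def2-TZVP//B3LYP-D3(BJ)/def2-SVP in the gas phase. And the shift here? In electronic energy in the gas phase, the change from B3LYP-D3(BJ)/def2-SVP to ωB97M-V/def2-TZVP//B3LYP-D3(BJ)/def2-SVP raises the barrier, counted from the separated molecules, by 6.4 kcal/mol.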